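`C[C:5]#[N+:4][O-:2].C[C:8](F)=[CH2:7]`

Five atoms carry everything that happens here: O2, N4 and C5 of `C[C:5]#[N+:4][O-:2]`, and C7 and C8 of `C[C:8](F)=[CH2:7]`. At the transition state the reacting atoms form a ring of five, and the product `C[C:5]1=[N:4][O:2][CH2:7][C@@:8]1(C)F` keeps them as a ring.

What can be read from the drawings alone? In the first partner C5 bears a methyl group and is triply bonded to N4, which holds the formal positive charge; O2 holds the negative one. In the second partner C7 is a methylene end, and C8 bears a methyl group and a fluorine. Two bonds form: C5-C8 is a new bond, and O2-C7 is a new bond. The bond C5-N4 drops to a double bond. The bond C8-C7 drops to a single bond. In the product C8 is a stereocentre with four different neighbours.

The drawings leave several things open. Where on the path does the transition state lie? How long are the two new bonds there, and how high is the energy? Does the path pass through any resting place between the two ends?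

A sceptic first has to know what the words mean. For everything said below on the state of a bond, the bond orders are of Wiberg's kind, in the IAO basis and the charges are IAO charges. For the energies, what follows is electronic energy at B3LYP-D3(BJ)/def2-SVP in the gas phase wherever nothing else is named, with each barrier counted from the complex of the two partners.

Now to the shape of the path, which decides how many summits have to be searched: the path runs in one stage. There is then a single summit to locate, and the transition state lies at 34% of the stretch of the path in which the bonds change. What matters at that place is the distance between C5 and C8, the distance between O2 and C7, and the energy paid for bringing them there. The calculation finds that at 34% of the stretch of the path in which the bonds change the electronic energy at B3LYP-D3(BJ)/def2-SVP in the gas phase is 21.4 kcal/mol above the complex of the two partners, with C5-C8 at 2.16 Å (bond order 0.31), O2-C7 at 2.27 Å (0.26). How is such a position to be named? Judged by how far the bond changes have come, the transition state is early.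

The height of the summit is the number to distrust until it has been checked by a second method on the same geometry. The geometry's own level gives a barrier of 21.4 kcal/mol in electronic energy above the complex of the two partners at B3LYP-D3(BJ)/def2-SVP in the gas phase. The check yields a barrier of 24.1 kcal/mol in electronic energy above the complex of the two partners at ωB97M-V/def2-TZVP//B3LYP-D3(BJ)/def2-SVP in the gas phase.

How are the two new bonds paced against each other? Each has its own mark on the path. In the computed bond orders, C5-C8 reaches half of its change at 46% of the stretch of the path in which the bonds change. For the other bond, O2-C7 reaches half of its change at 52% of that stretch.

What remains is the product end of the stretch. The things to look at there are again the two ring-closing distances, with their bond orders, and the energy relative to the starting complex. Close to the end, at 99% of the stretch of the path in which the bonds change the electronic energy at B3LYP-D3(BJ)/def2-SVP in the gas phase is 24.5 kcal/mol below the complex of the two partners, with C5-C8 at 1.56 Å (bond order 0.94), O2-C7 at 1.63 Å (0.86).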